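The methoxymethyl member: `COCc1cccc([C:7]#[N+:4][S-:2])c1.Br[C:6]#[CH:8]>>COCc1cccc(-[c:7]2[n:4][s:2][cH:8][c:6]2Br)c1`

The trifluoroacetyl member: `O=C(c1cccc([C:7]#[N+:4][S-:2])c1)C(F)(F)F.Br[C:6]#[CH:8]>>O=C(c1cccc(-[c:7]2[n:4][s:2][cH:8][c:6]2Br)c1)C(F)(F)F`

The pair shown is made of two reactions of a single class: from left to right as drawn, a 1,3-dipolar cycloaddition of a nitrile sulfide to an alkyne each time.

One group swapped, nothing else: the methoxymethyl member has a methoxymethyl group on its benzene ring, and the trifluoroacetyl member has a trifluoroacetyl group at that same ring position. The methoxymethyl group is a methylene carbon on the ring, joined through oxygen to a methyl. The trifluoroacetyl group is a carbonyl carbon on the ring, bearing a trifluoromethyl group.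

Left-hand side, each member: two molecules. One is the aryl nitrile sulfide, with the chain C7, N4, S2: C7 is triple-bonded to N4 and attached to the benzene ring, N4 has a formal positive charge, S2 a formal negative charge. The other is bromoacetylene, with bromine on C6, hydrogen on C8 and a triple bond C6-C8.

Right-hand side, each member: one molecule, with a new five-membered ring of one sulfur, one nitrogen and three carbons. New bonds, the same in both members: C7-C6 and S2-C8. Both triple bonds are gone: C7-N4 and C6-C8 are ring bonds on the right, and the formal charges have disappeared.

Position of the swapped group, on both sides: its ring carbon is meta to the ring carbon holding C7. That puts the group further off, on none of the atoms whose bonds change and next to none of them.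

Neither the level nor the medium changes: each number is a reaction energy at B3LYP-D3(BJ)/def2-SVP in the gas phase; a reaction energy is, for both members, the difference between the separate, relaxed molecules of the two sides, left-hand side subtracted from right-hand side; lower means further towards the negative; at 1.0 kcal/mol or less apart, two reaction energies are too close to call; neither kind of energy has structures of its own: structures and harmonic frequencies are those of B3LYP-D3(BJ)/def2-SVP; in the zero-point-corrected energy each molecule's electronic energy is raised by the zero-point energy of its harmonic vibrations.

Taken in electronic energy, the reaction energy is -83.6 kcal/mol in the methoxymethyl member's case and -85.4 kcal/mol in the trifluoroacetyl member's: the trifluoroacetyl member is lower in reaction energy by 1.8 kcal/mol.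

In the zero-point-corrected energy the reaction energy of the methoxymethyl member is -79.8 kcal/mol and that of the trifluoroacetyl member -81.6 kcal/mol: a difference of 1.8 kcal/mol, and the trifluoroacetyl member lies lower.

On paper, the trifluoroacetyl member's reaction forwards and the methoxymethyl member's backwards add up to an exchange, whose energy is the trifluoroacetyl member's reaction energy less the methoxymethyl member's.

As the kind of energy changes, the methoxymethyl member's reaction energy shifts by +3.8 kcal/mol, the trifluoroacetyl member's by +3.8 kcal/mol; the difference is -1.8 kcal/mol both times: unchanged to the tenth.

From 281 reactions of this class 363 pairs were formed and counted: a reaction energy shifts by 4.0 kcal/mol in the median, a difference by 0.1 kcal/mol (sizes only); eight in ten differences change by 0.3 kcal/mol at most; a lower member can be named in electronic energy in 186 pairs: in the zero-point-corrected energy the same member is lower in 178, the other in none, and the call is too close in 8; that count includes this pair.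

For one more pair from the class, the difference in electronic energy is kept as the estimate in the zero-point-corrected energy, with 0.3 kcal/mol either way covering eight cases out of ten; of the 186 ranked pairs the ranking survives in 178; single reaction energies are shifted at least twice as much, 4.0 kcal/mol against 0.1 kcal/mol in the median; whether the harmonic treatment is right in itself, these counts do not say.

The rule holds exactly here: the difference is the same to the tenth at both settings; in electronic energy as in the zero-point-corrected energy, the lower reaction energy belongs to the trifluoroacetyl member.

How often such an estimate holds was counted on some computed cases of the class; for further cases it may hold less often.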